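On the sulfine `C/[C:2](C1CC1)=[S+:7]\[O-:8]`, C2 carries a methyl group and a cyclopropyl group and is doubly bonded to S7, which in turn bears O8. Formal charges are drawn on this sulfur-oxygen unit: positive on S7, negative on O8. In the alkyne `N#C[C:1]#[C:4]C#N`, C1 and C4 are joined by a triple bond, each of them carries one cyano group, and the molecule contains no hydrogen atom. The reaction as drawn is `C/[C:2](C1CC1)=[S+:7]\[O-:8].N#C[C:1]#[C:4]C#N>>C[C@:2]1(C2CC2)[S:7][O:8][C:4](C#N)=[C:1]1C#N`. As drawn, from left to right, this step is a 1,3-dipolar cycloaddition of a sulfine (a thiocarbonyl oxide) to an alkyne.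

The chain C2, S7, O8 has C2 and O8 as its ends, and each end meets one alkyne carbon. The new bond C2-C1 forms between the carbon that bears the methyl and cyclopropyl groups and one alkyne carbon. The new bond O8-C4 forms between the oxygen and the other alkyne carbon. Two bonds form in this way, and no bond breaks. C2-S7 drops to a single bond. C1-C4 drops to a double bond. The product `C[C@:2]1(C2CC2)[S:7][O:8][C:4](C#N)=[C:1]1C#N` contains a new ring of five atoms, running C2, S7, O8, C4, C1, with its one carbon-carbon double bond between C4 and C1. C2 now has four different neighbours, the methyl group, the cyclopropyl group, S7 and C1, and is drawn as a stereocentre. C1 and C4 each keep their cyano group, and C4 now bears O8. Neither S7 nor O8 carries a formal charge in the ring.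

Geometries from B3LYP-D3(BJ)/def2-SVP; on them electronic energies in the gas phase, barriers from the separated molecules. From B3LYP/def2-SVP to B3LYP-D3(BJ)/def2-SVP this step's barrier goes from 15.6 kcal/mol to 6.1 kcal/mol: by -9.5 kcal/mol. Among the 511 steps of its class computed alike the median move is -8.9 kcal/mol; between -10.6 kcal/mol and -6.8 kcal/mol lie eight of ten: this step lies inside that span. What to allow for on a next step of this class computed alike: 2.1 kcal/mol around the barrier at B3LYP/def2-SVP with the class's median added, as in eight of ten or more of these steps. For this step the sum is 6.7 kcal/mol and the barrier at B3LYP-D3(BJ)/def2-SVP 6.1 kcal/mol: 0.6 kcal/mol apart, within the allowance. Oxidised sulfur needs a larger basis than def2-SVP. With the geometries unchanged, a better level, ωB97M-V/def2-TZVP, gives this step a barrier of 15.0 kcal/mol.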